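Look at what both reactions share before you look at what differs. Each starts from the same diene, `[CH2:1]=[CH:9][C:7](=[CH2:4])S(C)(=O)=O`, with its methylsulfonyl group on C7, and each sends an aldehyde group against it. Take the oxazol-2-yl case as drawn: `CS(=O)(=O)[C:7]([CH:9]=[CH2:1])=[CH2:4].c1coc(C[CH:8]=[O:3])n1>>CS(=O)(=O)[C:7]1=[CH:9][CH2:1][O:3][C@@H:8](Cc2ncco2)[CH2:4]1`. Read the labels and you can see what has to happen. C4 bonds to C8, the aldehyde carbon, and C1 bonds to O3, the aldehyde oxygen. So two bonds form, and a ring of six atoms closes: C7, C9, C1, O3, C8 and C4. In that ring C7-C9 rises to a double bond, and C1-C9, C4-C7 and C8-O3 drop to single bonds.

Now, what has been changed? Only the aldehyde partner: the oxazol-2-yl member uses `[O:3]=[CH:8]Cc1ncco1`, the 2-furyl member uses `[O:3]=[CH:8]Cc1ccco1`. Compare the two and you will find one atom swapped. Both rings hang on the methylene attached to C8. Beside the ring carbon that carries this methylene, the oxazol-2-yl ring has a nitrogen, and the 2-furyl ring has a carbon with its hydrogen. So where does the change sit relative to the reacting atoms? C8 gains a bond, the methylene beside it gains none, and the ring hangs on that methylene.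

What does this swap do to the barrier? And what do you find at each transition state? Start with the energy, and note the convention: the level is ωB97M-V/def2-TZVP//B3LYP-D3(BJ)/def2-SVP in the gas phase, the energies are given in electronic energy and a barrier is counted from the separated molecules, unless something else is named. In the calculation, from the 2-furyl member to the oxazol-2-yl member the barrier in electronic energy above the separated molecules at ωB97M-V/def2-TZVP//B3LYP-D3(BJ)/def2-SVP in the gas phase goes down by 2.4 kcal/mol, from 24.2 kcal/mol to 21.8 kcal/mol.

Now open up the transition states. In each member the reacting atoms form a ring of six atoms, exo in shape. The methylene hangs on C8, so the bond to ask about now is C4-C8. How long is it in each member? C4-C8 at the transition state of the oxazol-2-yl member, 2.07 Å, is shorter than that bond at the transition state of the 2-furyl member, 2.11 Å. And the other new bond, C1-O3? The oxazol-2-yl member has C1-O3 at 2.02 Å at the transition state of the oxazol-2-yl member, and the 2-furyl member has C1-O3 at 1.99 Å at the transition state of the 2-furyl member.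

What about the charges on the reacting atoms? You need the convention here too: the bond orders are of Wiberg's kind, in the IAO basis and the charges are IAO charges, at B3LYP-D3(BJ)/def2-SVP. In the optimised structures, the two members are about the same in the charge on C4, the charge on C1, the charge on C8 and the charge on O3, all at the transition state. Where on the path does the saddle point stand? The transition state is central in both members.

Where does the step end? The reaction energy in electronic energy between the separate, relaxed molecules of the two sides at ωB97M-V/def2-TZVP//B3LYP-D3(BJ)/def2-SVP in the gas phase for the oxazol-2-yl member, -33.4 kcal/mol, is lower than that for the 2-furyl member, -32.3 kcal/mol.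

One last look at the barrier: the barrier in electronic energy above the separated molecules at B3LYP-D3(BJ)/def2-SVP in the gas phase for the 2-furyl member, 19.1 kcal/mol, is higher than that for the oxazol-2-yl member, 14.9 kcal/mol.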